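In `Cl[C:5]#[N+:2][O-:7].COc1ccc(C[C:9]#[CH:8])cc1>>COc1ccc(C[c:9]2[o:7][n:2][c:5](Cl)[cH:8]2)cc1`, the bonds to be made are C5-C8 and O7-C9. As drawn, from left to right, this step is a 1,3-dipolar cycloaddition of a nitrile oxide to an alkyne. The nitrile oxide `Cl[C:5]#[N+:2][O-:7]` has a chain of three atoms, C5, N2 and O7, with a chlorine atom on C5. C5 is joined to N2 by a triple bond and N2 to O7 by a single bond; N2 carries a formal positive charge and O7 a formal negative charge. Neither N2 nor O7 bears a further substituent. The alkyne `COc1ccc(C[C:9]#[CH:8])cc1` has its triple bond between C8 and C9. C8 is the terminal carbon and carries one hydrogen. C9 carries a methylene group, which links it to a benzene ring with a methoxy group para to that methylene. No bond of either reactant has to be broken. The product `COc1ccc(C[c:9]2[o:7][n:2][c:5](Cl)[cH:8]2)cc1` is an isoxazole, a ring of five atoms that runs O7, N2, C5, C8, C9 and back to O7. The triple bonds C5-N2 and C8-C9 of the reactants are ring bonds in this product, and the drawing of the product carries no formal charge. Three substituents stand on the ring: the chlorine atom on C5, the hydrogen on C8, and the methylene group on C9 with its methoxy-bearing benzene ring. C5-C8 joins the chlorine-bearing carbon to the hydrogen-bearing carbon, and O7-C9 joins the oxygen to the carbon that bears the methylene group. The geometries come from B3LYP-D3(BJ)/def2-SVP and stay the same at both levels; reaction energies are differences between the separate, relaxed molecules of the two sides; all energies are electronic energies in the gas phase. The reaction energy of this step is -88.4 kcal/mol at B3LYP/def2-SVP, -93.9 kcal/mol at B3LYP-D3(BJ)/def2-SVP; that is a shift of -5.5 kcal/mol. Within the class, over 231 counted steps, the median shift is -7.0 kcal/mol and eight of ten fall between -8.5 kcal/mol and -5.4 kcal/mol; among those counted, this step lies inside that span. Given a further step of the class, the class's rule gives that step's reaction energy at B3LYP-D3(BJ)/def2-SVP as the one at B3LYP/def2-SVP less 7.0 kcal/mol; 1.6 kcal/mol is the margin, as far as that span reaches from the median; that margin is on the change of level alone. On this step: -88.4 kcal/mol less 7.0 kcal/mol gives -95.4 kcal/mol; at B3LYP-D3(BJ)/def2-SVP the calculation gives -93.9 kcal/mol; the difference, 1.5 kcal/mol, is inside the margin.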